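Student: How high is the barrier when these two molecules join, and what does the transition state look like?

Tutor: Let me begin with somebody who had only the drawings to go on. The forecaster thought at once of a ring closure in which a four-atom chain ending in oxygen would meet a two-carbon unit. It reasoned that the carbon end of that chain should be the electrophilic one. It reasoned that the ring carbon meeting it should be the nucleophilic one. From this the forecaster expected the carbon-carbon contact to be the tighter of the two at the saddle point. The carbon-oxygen contact was expected to be clearly longer, since the forecaster thought the overlap at oxygen would be the weaker. On the energy, the forecaster reasoned that an enone would normally be a reluctant partner for a plain alkene. It thought that the three-membered ring would make up for that, because its carbons should already be bent toward the shape they have in the product. The forecaster expected heat to be released as well. With such a ready small ring, it concluded that the saddle point should come early, with both new contacts still long.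

Now the structures themselves. The whole step is `C=C[C:5]([CH:3]=[CH2:7])=[O:4].C1[CH:9]=[CH:8]1>>C=C[C:5]1=[CH:3][CH2:7][C@@H:9]2C[C@@H:8]2[O:4]1`. For the names, partner A is `C=C[C:5](=[O:4])[CH:3]=[CH2:7]`, which bears C3, O4, C5 and C7, and partner B is `[CH:8]1=[CH:9]C1`, which bears C8 and C9. Two bonds form, C7-C9 and O4-C8. As drawn, C7-C3 drops to a single bond, C5-O4 drops to a single bond, C9-C8 drops to a single bond, and C3-C5 rises to a double bond. The product `C=CC1=CC[C@@H]2C[C@@H]2O1` has a six-membered ring with one oxygen in it, fused to the three-membered ring. The reacting atoms form a ring of six at the saddle point, and the arrangement is endo. On the course of events, along the path the bonds change in one stage.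

You asked about the look of the transition state, so take the geometry next. The optimised saddle point has C7-C9 measuring 2.17 Å at the transition state. The forecast of 2.15 Å for C7-C9 was 0.02 Å too short, which counts as a hit. At the oxygen end, the same structure shows O4-C8 measuring 2.26 Å. As to that contact, the forecast of 2.55 Å for O4-C8 was 0.29 Å too long. For scale, the finished ring has C7-C9 measuring 1.52 Å at the product end of the path and O4-C8 measuring 1.40 Å.

Distances say one thing and the sharing of electrons another. A word on terms: by bond order is meant the Wiberg bond order in the IAO basis, by charge the IAO charge, at B3LYP-D3(BJ)/def2-SVP. Computed in this way, C7-C9 stands at 34% of its change in bond order at the transition state, and O4-C8 stands at 21% of its change in bond order. Over the pair, on average the two forming bonds stand at 27% of their change in bond order. The blind forecast that the transition state would be early holds: the saddle point is early.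

That leaves your question on the height. A convention comes before any energy: what follows is electronic energy at B3LYP-D3(BJ)/def2-TZVP on geometries from B3LYP-D3(BJ)/def2-SVP in the gas phase wherever nothing else is named, with each barrier counted from the separated molecules. Across the whole step the calculation finds a -52.2 kcal/mol reaction energy in electronic energy between the separate, relaxed molecules of the two sides at B3LYP-D3(BJ)/def2-TZVP//B3LYP-D3(BJ)/def2-SVP in the gas phase. The cost of bending and the return from contact can be split, and the 8.8 kcal/mol of electronic energy to distort partner A, the 7.2 kcal/mol of electronic energy to distort partner B and the electronic interaction energy of -11.7 kcal/mol between them add up to the barrier of 4.3 kcal/mol in electronic energy above the separated molecules at B3LYP-D3(BJ)/def2-SVP in the gas phase. With the bigger basis set the climb comes out as a barrier of 7.1 kcal/mol in electronic energy above the separated molecules at B3LYP-D3(BJ)/def2-TZVP//B3LYP-D3(BJ)/def2-SVP in the gas phase. On that height, the blind forecast of 16.0 kcal/mol for the barrier in electronic energy above the separated molecules at B3LYP-D3(BJ)/def2-TZVP//B3LYP-D3(BJ)/def2-SVP in the gas phase was 8.9 kcal/mol too high.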